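`COc1cccc[n:9]1.CO[CH2:5][Br:8]`

Let us begin with what the board shows. A methoxy group sits on the ring carbon next to N9 in `COc1ccccn1`. In `CO[CH2:5][Br:8]` the methylene carbon C5 carries Br8 and a methoxy group. Written out, the step we want to talk through is `COc1cccc[n:9]1.CO[CH2:5][Br:8]>>COc1cccc[n+:9]1[CH2:5]OC.[Br-:8]`. The step drawn here, read from left to right, is a Menshutkin-type alkylation of an azine at nitrogen by an alkyl halide. That leaves us two changes to follow: N9-C5 forms and C5-Br8 breaks. On the right of the arrow N9 bears a formal positive charge and Br8 stands alone as an anion.

Before any numbers, we ask what one would expect from these drawings. The forecaster reasoned that the oxygen on C5 could stabilise positive charge building at that carbon as bromide leaves. The forecaster expected C5-Br8 to change before N9-C5, and it expected a path in two stages through a single saddle. The forecaster pictured the carbon-bromine bond stretching first, with the nitrogen closing in only then. The forecaster thought the methoxy group beside N9 would make the attack on C5 harder. The forecaster judged that this would offset part of the activation at C5, and that separating charge should cost energy too. The forecaster reasoned that a largely broken C5-Br8 and a partly formed N9-C5 would place the transition state centrally.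

Now we take the questions one at a time to the calculation, and for that we need our terms on the board. Unless something else is named, an energy here is an electronic energy at B3LYP-D3(BJ)/ma-def2-SVP (with p functions on hydrogen) in a conductor-like polarizable continuum model of acetonitrile, and a barrier is counted from the complex of the two partners; the geometries were optimised in that medium too. Bond orders are Wiberg bond orders in the IAO basis.

Let us put a finger on N9, C5 and Br8. 2% into the stretch of the path in which the bonds change, the electronic energy at B3LYP-D3(BJ)/ma-def2-SVP (with p functions on hydrogen) in a conductor-like polarizable continuum model of acetonitrile stands at 1.5 kcal/mol above the complex of the two partners; N9-C5 is 2.85 Å long (bond order 0.03), C5-Br8 is 2.16 Å long (0.75).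

Where does the transition state lie? The transition state comes at 37% of the stretch of the path in which the bonds change. On the position of this saddle, the blind forecast that the transition state would be central does not hold: judged by how far the bond changes have come at the transition state, 36% on average (under 40% early, over 60% late), the transition state is early; the per cent of the stretch says where it lies on the way, which is another measure.

Now the height of the saddle. The climb to it comes out as a 7.4 kcal/mol barrier in electronic energy above the complex of the two partners at ωB97M-V/def2-TZVP//B3LYP-D3(BJ)/ma-def2-SVP (with p functions on hydrogen) in a conductor-like polarizable continuum model of acetonitrile. On the path itself we have a 4.2 kcal/mol barrier in electronic energy above the complex of the two partners at B3LYP-D3(BJ)/ma-def2-SVP (with p functions on hydrogen) in a conductor-like polarizable continuum model of acetonitrile. The blind forecast of 13.0 kcal/mol for the barrier in electronic energy above the complex of the two partners at B3LYP-D3(BJ)/ma-def2-SVP (with p functions on hydrogen) in a conductor-like polarizable continuum model of acetonitrile came out 8.8 kcal/mol too high.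

Do N9-C5 and C5-Br8 change together, or one after the other? The blind forecast that C5-Br8 would change before N9-C5 along the path holds: along the path C5-Br8 changes before N9-C5. C5-Br8 is half changed at 33% of the stretch of the path in which the bonds change, and N9-C5 is half changed at 69% of that stretch. And the shape of the path: the blind forecast that the path would run in two stages does not hold: along the path the bonds change in one stage.

We go on along the path and read the same two bonds, N9-C5 and C5-Br8, once more. 50% into the stretch of the path in which the bonds change, the electronic energy at B3LYP-D3(BJ)/ma-def2-SVP (with p functions on hydrogen) in a conductor-like polarizable continuum model of acetonitrile stands at 3.7 kcal/mol above the complex of the two partners; N9-C5 is 2.30 Å long (bond order 0.24), C5-Br8 is 2.76 Å long (0.24). The point at 50% of that stretch is not the path's end: its energy stands 22.6 kcal/mol above the minimum at the product end of the path. The step comes with a reaction energy of -18.9 kcal/mol in electronic energy between the minima at the two ends of the path at B3LYP-D3(BJ)/ma-def2-SVP (with p functions on hydrogen) in a conductor-like polarizable continuum model of acetonitrile.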